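Groups first, in `[CH:2]#[N+:7][CH2-:6].COC[C:4]#[N:9]>>COC[C:4]1=[N:9][CH2:6][N:7]=[CH:2]1`: C2 of the ylide carries one hydrogen and is triply bonded to the positively charged N7, and N7 carries the methylene carbon C6, drawn with the negative charge. The step drawn here, read from left to right, is a 1,3-dipolar cycloaddition of a nitrile ylide to a cyano group. In the partner, the cyano carbon C4 carries a methoxymethyl group, and the cyano nitrogen N9 carries nothing beyond its triple bond to C4. Two bonds form: C2-C4 joins the hydrogen-bearing end of the ylide to the cyano carbon, and C6-N9 joins the methylene end to the cyano nitrogen. The triple bond C4-N9 becomes a double bond, and the ylide's own carbon-nitrogen triple bond does too. New in the product is a neutral five-membered ring, with the methoxymethyl group on C4, one hydrogen on C2 and two on C6. Barriers from the separated molecules, in electronic energy, in the gas phase, on geometries optimised at B3LYP-D3(BJ)/def2-SVP. This step's barrier is 3.3 kcal/mol at B3LYP-D3(BJ)/def2-SVP and 5.8 kcal/mol at ωB97M-V/def2-TZVP: it moves by +2.5 kcal/mol. The moves of 34 steps computed alike in its class have the median +2.5 kcal/mol; the middle eight tenths reach from +1.9 kcal/mol to +3.0 kcal/mol: this step lies inside that span. Take the barrier at B3LYP-D3(BJ)/def2-SVP of a next step computed alike and add the median of its class; the barrier at ωB97M-V/def2-TZVP should lie within 0.6 kcal/mol of that: the sum lay that near in eight of ten or more of the steps counted. The bare distance between this step's two barriers is 2.5 kcal/mol; once the median is added the distance is 0.0 kcal/mol (the sum: 5.8 kcal/mol): within the allowance. The 34 steps counted include this step.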